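`C=[C:9]([CH:6]=O)[CH2:2][O:3]N`

A: The forecaster thought at once of a four-centre fragmentation. It pictured a ring of C2, C9, C6 and O3 that should hold every changing bond partial at once.

B: Let me set the structures down. The reactant is `C=[C:9]([CH:6]=O)[CH2:2][O:3]N`, and the products are `C=[C:9]=[CH2:2]` and `N[O:3][CH:6]=O`. C6-O3 forms, C9-C6 breaks and C2-O3 breaks. What did the forecaster make of the height of the barrier?

A: The forecaster reasoned that no group would steady such a ring. It thought that the carbonyl of the formyl group would lend no help. It thought that the aminooxy oxygen would be a poor nucleophile, and it expected the neighbouring nitrogen to improve that oxygen somewhat. The forecaster concluded that the climb should be a costly one.

B: And the position of the saddle point between the two sides?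

A: The forecaster weighed a new ester bond against a lost carbon-carbon bond and a cumulated product, and it expected the two sides to lie close in energy. The forecaster inferred that the transition state should be central.

B: Which of the two breaking bonds did it expect to be stretched further?

A: The forecaster reasoned that the carbon-carbon bond would be intrinsically longer and softer. It expected that bond to be somewhat more elongated than the carbon-oxygen bond at the saddle point.

B: Then the geometry. What does the four-membered ring look like?

A: The calculation gives lengths of 1.60 Å for C6-O3 and 1.80 Å for C9-C6 and 2.12 Å for C2-O3 at the transition state.

B: Lengths alone say nothing of how much bonding remains. What stands behind the bond orders?

A: A definition comes with them: by bond order is meant the Wiberg bond order in the IAO basis, by charge the IAO charge, at B3LYP-D3(BJ)/def2-SVP on the data set's geometries. The calculation gives a bond order of 0.68 for C6-O3 at the transition state, a bond order of 0.55 for C9-C6 and a bond order of 0.27 for C2-O3. The bond that becomes part of the allene shows a bond order of 1.36 for C2-C9.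

B: How do the two breaking bonds compare?

A: On these two bonds: at the transition state, C9-C6 is less advanced than C2-O3. In shares of the change, C2-O3 has made 72% of its change in bond order at the transition state, and C9-C6 has made 47% of its change in bond order. For the whole set, the three forming and breaking bonds have made 59% of their change in bond order on average.

B: Now the energies. What is the convention?

A: For all that comes next, barriers are counted from the reactant as the data set optimised it on its own; unless something else is named they are given in electronic energy, in the gas phase, at B3LYP-D3/TZVP. The energies are the RGD1 data set's own, at B3LYP-D3/TZVP; the set assigned the saddle point to this reaction with a trained classifier and reports no path followed from it at a DFT level; bond orders and charges are ours, at B3LYP-D3(BJ)/def2-SVP on the data set's geometries. The calculation gives a barrier of 66.4 kcal/mol in electronic energy at B3LYP-D3/TZVP in the gas phase (above the reactant as the data set optimised it on its own).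

B: And the balance between the two sides?

A: The calculation gives a reaction energy of 16.8 kcal/mol in electronic energy at B3LYP-D3/TZVP in the gas phase (between the molecules of the two sides, each as the data set optimised it on its own). For the back reaction it gives a reverse barrier of 49.7 kcal/mol in electronic energy at B3LYP-D3/TZVP in the gas phase (above the separate products, each as the data set optimised it on its own). At this level the separate products lie further above the reactant than the forecaster expected.

B: Take the guesses one at a time, the barrier to begin with.

A: On the barrier, the blind forecast of 52.0 kcal/mol for the barrier in electronic energy at B3LYP-D3/TZVP in the gas phase (above the reactant as the data set optimised it on its own) came out 14.4 kcal/mol too low.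

B: The position of the saddle point?

A: On that item, the blind forecast that the transition state would be central holds: this is a central transition state.

B: The carbon-carbon bond?

A: On its length, the blind forecast of 2.15 Å for C9-C6 at the transition state came out 0.35 Å too long.

B: And the carbon-oxygen bond?

A: On its length, the forecast of 2.05 Å for C2-O3 came out 0.07 Å too short, which counts as a hit.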